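`CC(=O)/[CH:1]=[N+:6](/C)[O-:3].C[C:5]#[C:4]CC#N>>CC(=O)[C@@H:1]1[N:6](C)[O:3][C:5](C)=[C:4]1CC#N`

`CC/[CH:1]=[N+:6](/C)[O-:3].C[C:5]#[C:4]CC#N>>CC[C@H:1]1[N:6](C)[O:3][C:5](C)=[C:4]1CC#N`

The two reactions drawn here belong to one class: read from left to right, each is a 1,3-dipolar cycloaddition of a nitrone to an alkyne.

One thing differs between these two drawings: the acetyl member has an acetyl group on C1, and the ethyl member has an ethyl group there. C1 is the nitrone carbon, double-bonded to N6, and it takes on a new bond in the reaction, which puts the changed group directly on a reacting atom. In each nitrone, N6 carries a methyl group and the formal positive charge, while O3, attached to N6, carries the formal negative charge. The alkyne partner is identical in both members: C4 and C5 share the triple bond, C5 carries a methyl group, and C4 carries a methylene with a cyano group on its end. Two bonds form in each member. C1-C4 joins the nitrone carbon to the alkyne carbon bearing the cyanomethyl group, and O3-C5 joins the nitrone oxygen to the alkyne carbon bearing the methyl group. C1-N6 drops to a single bond, and C4-C5 drops to a double bond. Each product is a neutral five-membered ring, running C1, N6, O3, C5, C4, with the acetyl or ethyl group still on C1, now a ring carbon with one hydrogen.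

A gap is called only where it is larger than 1.0 kcal/mol; electronic energy and the level B3LYP-D3(BJ)/def2-SVP apply to every barrier here; both media use one set of geometries, optimised in the gas phase; both members' barriers are counted from the separated molecules.

The acetyl member comes to a barrier of 5.2 kcal/mol in the gas phase, the ethyl member to one of 7.9 kcal/mol, a gap of 2.7 kcal/mol with the acetyl member as the lower.

In a conductor-like polarizable continuum model of toluene the barrier is 8.1 kcal/mol for the acetyl member and 10.5 kcal/mol for the ethyl member, a gap of 2.4 kcal/mol with the acetyl member as the lower.

The barriers move by +2.9 kcal/mol for the acetyl member and by +2.6 kcal/mol for the ethyl member between the gas phase and the conductor-like model of toluene; with its sign, as the ethyl member's barrier less the acetyl member's, the gap reads +2.7 kcal/mol and then +2.4 kcal/mol: a move of 0.3 kcal/mol.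

With 266 pairs of 274 reactions of this class counted, a single barrier moves by a median of 2.2 kcal/mol, the gap of a pair by a median of 0.2 kcal/mol, signs left aside; eight of ten gaps stay within 0.4 kcal/mol; the order that is called in the gas phase, in 183 pairs, stands in the conductor-like model of toluene in 173, is turned round in none and is too close to call in 10; the count takes in this pair too.

Should a further pair of this class come up, carry the gap over from the gas phase to the conductor-like model of toluene unchanged and allow 0.4 kcal/mol, which covers eight cases of ten; the barriers themselves move at least twice as far: 2.2 kcal/mol in the median against 0.2 kcal/mol; what is counted is what the change of medium does to a pair's gap, not the error of the continuum model.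

This pair's own move of the gap, 0.3 kcal/mol, lies within the 0.4 kcal/mol that covers eight cases of ten; the acetyl member has the lower barrier in the gas phase and in the conductor-like model of toluene alike: the order holds.

How often such an estimate holds was counted on some computed cases of the class; for further cases it may hold less often.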